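We begin with what the forecaster could see: the two structures, the bonds that change, and the level and medium that were asked for. The numbers of the calculation stayed hidden from it, every one of them. So let us put on the board what it had to work from. We write `C=CC[N:4]=[N+:3]=[N-:8].FC(F)[C:6]#[CH:5]>>C=CC[n:4]1[n:3][n:8][c:6](C(F)F)[cH:5]1`.

The step drawn here, read from left to right, is a 1,3-dipolar cycloaddition of an azide to an alkyne.

Partner A is `C=CC[N:4]=[N+:3]=[N-:8]`, which bears N3, N4 and N8, and partner B is `[CH:5]#[C:6]C(F)F`, which bears C5 and C6.

Let us read the drawing atom by atom. In partner A the chain of three nitrogens runs N4, N3, N8, and N4 carries the allyl group. In partner B the triple bond joins C5 and C6. C5 carries a hydrogen and C6 carries the difluoromethyl group. Two bonds form, N4-C5 and N8-C6, and a ring of five atoms closes, running N4, N3, N8, C6, C5. The allyl group stays on N4 and the difluoromethyl group stays on C6.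

The forecaster reasoned that the linear azide would have to bend and the alkyne would have to distort before the new bonds paid off. It reasoned that the difluoromethyl group would lower the acceptor orbital of the alkyne. It judged that the allyl group would be a spectator. It concluded that the barrier should be somewhat lower than for an unactivated alkyne.

For the lengths, the forecaster reasoned that the difluoromethyl group would polarize the alkyne and leave C5 the more electron-poor end. It expected N4 to carry the larger share of the donor character of the dipole. It expected N4-C5 to be the shorter forming bond at the transition state and N8-C6 the longer one.

The forecaster pictured a clearly bent azide at that point, and it judged that the step would still demand considerable distortion of the reactants. It concluded that the transition state would be central.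

Now we turn to the calculation, and we start from the finished ring, which has an N4-C5 distance of 1.36 Å at the product end of the path and an N8-C6 distance of 1.36 Å. Then we step back to the saddle point, where the optimised structure has an N4-C5 distance of 2.16 Å at the transition state. The forecast of 2.18 Å for N4-C5 is 0.02 Å longer than the calculated value and counts as a hit. At the other end of the azide we find an N8-C6 distance of 2.22 Å. The forecast of 2.32 Å for N8-C6 is 0.10 Å longer than the calculated value and counts as a hit.

How far have the bonds come at this point? Bond orders are Wiberg bond orders in the IAO basis and charges are IAO charges, at B3LYP-D3(BJ)/def2-SVP. The two forming bonds show an N4-C5 bond order of 0.29 at the transition state and an N8-C6 bond order of 0.27. The bonds of the azide and the alkyne carry an N4-N3 bond order of 1.46, an N3-N8 bond order of 2.14 and a C5-C6 bond order of 2.55. N4-C5 stands at 22% of its change in bond order, and N8-C6 stands at 20% of its change in bond order. The two forming bonds have made 21% of their change in bond order on average. The blind forecast that the transition state would be central does not hold: the saddle point is early. Along the path the bonds change in one stage, and along the path N4-C5 and N8-C6 change together. The pair stands at a synchronicity of 0.94 at the transition state.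

What about the frontier orbitals of the two separate molecules? The gap from the HOMO of partner B to the LUMO of partner A at B3LYP-D3(BJ)/def2-SVP, 7.7 eV, is larger than the gap from the HOMO of partner A to the LUMO of partner B at B3LYP-D3(BJ)/def2-SVP, 7.0 eV.

Now we ask about the energy of the step. Unless something else is named, an energy here is an electronic energy at B3LYP-D3(BJ)/def2-TZVP on geometries from B3LYP-D3(BJ)/def2-SVP in the gas phase and a barrier is counted from the separated molecules. Across the whole step the calculation has a -72.1 kcal/mol reaction energy at B3LYP-D3(BJ)/def2-TZVP//B3LYP-D3(BJ)/def2-SVP in the gas phase, in electronic energy, between the separate, relaxed molecules of the two sides.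

How high is the climb on the way there? We split it into what it costs to distort each partner and what the distorted partners give back. The 17.2 kcal/mol of electronic energy to distort partner A, the 7.5 kcal/mol of electronic energy to distort partner B and the electronic interaction energy of -13.7 kcal/mol between them add up to the barrier of 11.0 kcal/mol in electronic energy above the separated molecules at B3LYP-D3(BJ)/def2-SVP in the gas phase. Next comes a 15.2 kcal/mol barrier at B3LYP-D3(BJ)/def2-TZVP//B3LYP-D3(BJ)/def2-SVP in the gas phase, in electronic energy, above the separated molecules. The blind forecast of 23.0 kcal/mol for the barrier in electronic energy above the separated molecules at B3LYP-D3(BJ)/def2-TZVP//B3LYP-D3(BJ)/def2-SVP in the gas phase lies 7.8 kcal/mol over the calculated value.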